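Only the structures, the bonds that change, the level, the medium and the question lay before the forecaster; no energy, length, bond order or charge from the calculation was in view. The step is drawn as `CS[C:8](=[S:5])[O:7][C:4](C)(C)[CH2:1]C(F)(F)F>>CS[C:8]([SH:5])=[O:7].C[C:4](C)=[CH:1]C(F)(F)F`. The step drawn here, read from left to right, is a Chugaev elimination. In the reactant `CS[C:8](=[S:5])[O:7][C:4](C)(C)[CH2:1]C(F)(F)F`, C8 carries a sulfur-bound methyl group, a double bond to S5 and a single bond to O7. O7 is joined to C4, which bears two methyl groups and C1. C1 bears H1 and the trifluoromethyl group. In the drawing, H1-C1 and C4-O7 break and H1-S5 forms; C1-C4 rises to a double bond, O7-C8 rises to a double bond and C8-S5 drops to a single bond. The reacting atoms S5, C8, O7, C4, C1 and H1 form a ring of six atoms at the transition state.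

The forecaster argued that the two methyl groups on C4 would let C4-O7 stretch readily, with positive character building on C4. It thought that the trifluoromethyl group on C1 would make H1 more acidic and favour its transfer. The same group was thought to destabilise the new double bond and any positive charge spreading toward C1. The forecaster judged that these effects would roughly cancel. It concluded that the barrier should stay near the usual range for this kind of elimination at a carbon bearing two methyl groups. For the geometry, the forecaster expected a long C4-O7 distance at the transition state. The hydrogen was thought to stay close to C1, since the large sulfur acceptor would not need it to move far. The forecaster concluded that partial carbon-oxygen cleavage and moderate hydrogen transfer would place the transition state near the middle of the path.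

The optimised structures come next, beginning on the sulfur side of the transfer, where the calculation has H1-S5 measuring 1.76 Å at the transition state and H1-S5 measuring 1.35 Å at the product end of the path. On the carbon side of the same transfer, the path runs from H1-C1 measuring 1.10 Å at the reactant end of the path to H1-C1 measuring 1.26 Å at the transition state. The forecast of 1.38 Å for H1-C1 was 0.12 Å too long. Across the ring, the bond to the departing oxygen starts with C4-O7 measuring 1.47 Å at the reactant end of the path and stands at C4-O7 measuring 2.22 Å at the transition state. The forecast of 2.05 Å for C4-O7 was 0.17 Å too short. The optimised saddle point also has an angle H1-C1-C4-O7 of -16° at the transition state.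

Lengths alone leave open how far each bond has travelled, and a common measure is needed for that. Here, by bond order is meant the Wiberg bond order in the IAO basis, by charge the IAO charge, at B3LYP-D3(BJ)/def2-SVP. The three drawn bonds show an H1-S5 bond order of 0.36 at the transition state, an H1-C1 bond order of 0.55 and a C4-O7 bond order of 0.20. Around the ring, the computed structure also has a C1-C4 bond order of 1.28, an O7-C8 bond order of 1.57 and a C8-S5 bond order of 1.25. H1-S5 has covered 36% of the way to its product bond order, and H1-C1 has covered 40% of the way to its product bond order. On the oxygen side, C4-O7 has covered 77% of the way to its product bond order. The three forming and breaking bonds have made 51% of their change in bond order on average. The same structure has a synchronicity of 0.75 at the transition state. As to its place on the path, the blind forecast that the transition state would be central holds: this is a central transition state. The path has a single stage. Along the path C4-O7 changes before H1-C1. The oxygen O7 carries -0.31 e on O7 at the reactant end of the path and -0.45 e on O7 at the transition state.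

The energy of the step remains. Unless stated otherwise, the setting, unless another is named: electronic energy, ωB97M-V/def2-TZVP//B3LYP-D3(BJ)/def2-SVP, the gas phase, with a barrier measured from the minimum at the reactant end of the path. Between the two ends, the calculation has a reaction energy that comes to 7.9 kcal/mol between the minima at the two ends of the path, in electronic energy at ωB97M-V/def2-TZVP//B3LYP-D3(BJ)/def2-SVP in the gas phase. In the calculation, at B3LYP-D3(BJ)/def2-SVP, in electronic energy, a conductor-like polarizable continuum model of toluene in place of the gas phase lowers the barrier, counted from the reactant at its lowest located minimum, by 1.3 kcal/mol. Likewise, at B3LYP-D3(BJ)/def2-SVP, in electronic energy, a conductor-like polarizable continuum model of acetonitrile in place of the gas phase lowers the barrier, counted from the reactant at its lowest located minimum, by 2.5 kcal/mol. For the height itself, the barrier in electronic energy above the minimum at the reactant end of the path in the gas phase, always with the saddle point and the minima on both sides as optimised at B3LYP-D3(BJ)/def2-SVP, comes to 30.1 kcal/mol at B3LYP-D3(BJ)/def2-SVP, 30.8 kcal/mol at B3LYP/6-31G(d), 28.0 kcal/mol at B3LYP-D3(BJ)/def2-TZVP, 30.9 kcal/mol at PBE0-D3(BJ)/def2-TZVP and 36.1 kcal/mol at ωB97M-V/def2-TZVP. The blind forecast of 33.0 kcal/mol for the barrier in electronic energy above the minimum at the reactant end of the path at ωB97M-V/def2-TZVP//B3LYP-D3(BJ)/def2-SVP in the gas phase was 3.1 kcal/mol too low.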